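`CO/[CH:9]=[CH:8]/[CH:4]=[CH:1]/C.FC(F)[CH:3]=[O:2]`

What does exchanging the methoxy group on C9 for an acetoxy group do to the addition of the aldehyde across the diene, comparing `CO/[CH:9]=[CH:8]/[CH:4]=[CH:1]/C.FC(F)[CH:3]=[O:2]>>CO[C@H:9]1[CH:8]=[CH:4][C@@H:1](C)[C@@H:3](C(F)F)[O:2]1` with `CC(=O)O/[CH:9]=[CH:8]/[CH:4]=[CH:1]/C.FC(F)[CH:3]=[O:2]>>CC(=O)O[C@H:9]1[CH:8]=[CH:4][C@@H:1](C)[C@@H:3](C(F)F)[O:2]1`?

Two bonds have to form, C1-C3 and C9-O2, and these close a ring of six atoms in the product. No bond has to break completely. In the same step C3-O2, C1-C4 and C8-C9 drop to single bonds, and C4-C8 rises to a double bond. The group that changes stands on C9, an atom that gains a bond, and it is attached through an oxygen in both members. In the methoxy member that oxygen carries a methyl group; in the acetoxy member it carries an acetyl group. The methyl group on C1 and the difluoromethyl group on C3 stay as drawn.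

The open points can be put as questions. How high is the barrier in each member? How far has each new bond come at each transition state? Where does each step end?

The barrier comes first. For all that follows, energies are given in electronic energy at ωB97M-V/def2-TZVP//B3LYP-D3(BJ)/def2-SVP in the gas phase and a barrier is counted from the separated molecules, unless something else is named. Going from the methoxy member to the acetoxy member raises the barrier in electronic energy above the separated molecules at ωB97M-V/def2-TZVP//B3LYP-D3(BJ)/def2-SVP in the gas phase by 2.6 kcal/mol, from 12.6 kcal/mol to 15.2 kcal/mol.

Now the transition states, beginning at the atom that carries the change. The bond orders are of Wiberg's kind, in the IAO basis, at B3LYP-D3(BJ)/def2-SVP. Does C9-O2, the bond formed at C9, stand at a different stage of its change in the two members, and does C1-C3 at the other end? The two members are about the same in the mean share of their change in bond order that the two forming bonds have made, the share of its change in bond order that C1-C3 has made and the share of its change in bond order that C9-O2 has made, all at the transition state. Within each member the two new bonds can then be set against each other. C1-C3 is further along than C9-O2 at the transition state of the methoxy member, and at the transition state of the acetoxy member, C1-C3 is further along than C9-O2. How evenly do the two bonds change in each member? The synchronicity at the transition state of the methoxy member, 0.67, is smaller than that at the transition state of the acetoxy member, 0.73. And where on the path does the saddle point lie? The transition state is early in both members.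

Each member ends in a ring bearing its own group on C9, and the reaction energy in electronic energy between the separate, relaxed molecules of the two sides at ωB97M-V/def2-TZVP//B3LYP-D3(BJ)/def2-SVP in the gas phase for the methoxy member, -34.6 kcal/mol, and that for the acetoxy member, -35.5 kcal/mol, are about the same. One comparison of the two barriers remains, taken at the level of the geometries. The barrier in electronic energy above the separated molecules at B3LYP-D3(BJ)/def2-SVP in the gas phase for the acetoxy member, 8.9 kcal/mol, is higher than that for the methoxy member, 7.1 kcal/mol.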